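Question: how high is the barrier of the step below, and what becomes of that number when the kind of energy or the level of theory is changed?

The bonds to be made and broken stand in the reaction as drawn, `C[BH-:5](C)[N+:2](C(F)(F)F)=[C:1](C)C>>C[B:5](C)[N:2](C(F)(F)F)[CH:1](C)C`: B5-H5 breaks and H5-C1 forms. C1-N2 drops to a single bond. The formal negative charge on B5 and the formal positive charge on N2 are gone in the drawn product, where B5 keeps its two methyl groups and N2 keeps its trifluoromethyl group. The step drawn here, read from left to right, is a hydride shift from boron to carbon in the Lewis adduct of a borane and an imine. The step starts from the Lewis adduct of the borane and the imine, and the B-N bond stays; the saddle point and the path are computed here for that adduct alone, in the gas phase.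

One saddle point lies between these two structures, and its height can be quoted in several ways. How high is it in the bare electronic energy? How far does it move from one kind of energy to the next? What do other levels give on the same geometries?

The setting, unless another is named: electronic energy, ωB97M-V/def2-TZVP//B3LYP-D3(BJ)/def2-SVP, the gas phase, with a barrier measured from the reactant at its lowest located minimum. For that setting the calculation finds a 15.5 kcal/mol barrier at ωB97M-V/def2-TZVP//B3LYP-D3(BJ)/def2-SVP in the gas phase, in electronic energy, above the reactant at its lowest located minimum.

Zero-point energy is the vibrational energy that a molecule keeps even in its lowest vibrational state. With that term included, the saddle point sits at a 14.3 kcal/mol barrier at ωB97M-V/def2-TZVP//B3LYP-D3(BJ)/def2-SVP in the gas phase, in electronic energy with zero-point energy, above the reactant at its lowest located minimum. On the level that produced the geometries, going from electronic energy to electronic energy with zero-point energy at B3LYP-D3(BJ)/def2-SVP in the gas phase lowers the barrier, counted from the reactant at its lowest located minimum, by 1.2 kcal/mol.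

Enthalpy is the next kind, and the step then has a 14.0 kcal/mol barrier at ωB97M-V/def2-TZVP//B3LYP-D3(BJ)/def2-SVP in the gas phase, in enthalpy, above the reactant at its lowest located minimum. The geometries' own level offers the parallel case: going from electronic energy to enthalpy at B3LYP-D3(BJ)/def2-SVP in the gas phase lowers the barrier, counted from the reactant at its lowest located minimum, by 1.5 kcal/mol.

Free energy comes next, where the step has a 15.1 kcal/mol barrier at ωB97M-V/def2-TZVP//B3LYP-D3(BJ)/def2-SVP in the gas phase, in free energy (harmonic, 1 atm), above the reactant at its lowest located minimum. The treatment of the low modes brings a 14.7 kcal/mol barrier at ωB97M-V/def2-TZVP//B3LYP-D3(BJ)/def2-SVP in the gas phase, in free energy (low modes after Grimme, 1 atm), above the reactant at its lowest located minimum. Then the standard state changes. The harmonic treatment now gives a 15.1 kcal/mol barrier at ωB97M-V/def2-TZVP//B3LYP-D3(BJ)/def2-SVP in the gas phase, in free energy (harmonic, 1 M), above the reactant at its lowest located minimum. With the low modes after Grimme, the step has a 14.7 kcal/mol barrier at ωB97M-V/def2-TZVP//B3LYP-D3(BJ)/def2-SVP in the gas phase, in free energy (low modes after Grimme, 1 M), above the reactant at its lowest located minimum. On the level that produced the geometries, going from electronic energy to free energy (low modes after Grimme, 1 M) at B3LYP-D3(BJ)/def2-SVP in the gas phase moves the barrier, counted from the reactant at its lowest located minimum, by 0.8 kcal/mol: the two values count as about the same.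

Now the geometries stay fixed, and the level of the energy is what changes. The barrier in electronic energy above the reactant at its lowest located minimum in the gas phase, always with the saddle point and the minima on both sides as optimised at B3LYP-D3(BJ)/def2-SVP, comes to 14.4 kcal/mol at B3LYP-D3(BJ)/def2-SVP, 16.5 kcal/mol at B3LYP/6-31G(d), 15.7 kcal/mol at B3LYP-D3(BJ)/6-31G(d), 13.7 kcal/mol at PBE0-D3(BJ)/def2-SVP and 15.5 kcal/mol at ωB97M-V/def2-TZVP. Each alternative can also be set against the level that produced the geometries. Taking the first alternative in that series, with B3LYP-D3(BJ)/def2-SVP as the reference, B3LYP/6-31G(d)//B3LYP-D3(BJ)/def2-SVP gives a barrier, counted from the reactant at its lowest located minimum, that is 2.1 kcal/mol higher, in electronic energy in the gas phase. The second alternative stands beside it: with B3LYP-D3(BJ)/def2-SVP as the reference, B3LYP-D3(BJ)/6-31G(d)//B3LYP-D3(BJ)/def2-SVP gives a barrier, counted from the reactant at its lowest located minimum, that is 1.3 kcal/mol higher, in electronic energy in the gas phase. For the third, with B3LYP-D3(BJ)/def2-SVP as the reference, PBE0-D3(BJ)/def2-SVP//B3LYP-D3(BJ)/def2-SVP moves the barrier, counted from the reactant at its lowest located minimum, by no more than 0.7 kcal/mol, in electronic energy in the gas phase: the two values count as about the same.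

What remains is where the path leads, the neutral product `CB(C)N(C(C)C)C(F)(F)F`. The path ends with a reaction energy of -41.1 kcal/mol at B3LYP-D3(BJ)/def2-SVP in the gas phase, in electronic energy, between the minima at the two ends of the path. The step has a reaction energy of -40.7 kcal/mol at ωB97M-V/def2-TZVP//B3LYP-D3(BJ)/def2-SVP in the gas phase, in electronic energy, between the minima at the two ends of the path.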